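`O=c1o[cH:9][cH:6][cH:3][cH:7]1.CC(C)[C:5](C)=[CH2:1]`

Two bonds have to be made, C7-C1 and C9-C5, and none has to be broken, in `O=c1o[cH:9][cH:6][cH:3][cH:7]1.CC(C)[C:5](C)=[CH2:1]>>CC(C)[C@:5]1(C)[C@@H:9]2OC(=O)[C@@H:7]([CH:3]=[CH:6]2)[CH2:1]1`.

As drawn, from left to right, this step is a Diels-Alder reaction of a 2-pyrone with an alkene.

On the left stands the pyrone `O=c1[cH:7][cH:3][cH:6][cH:9]o1`, a six-membered ring of five carbons and one oxygen, with a carbonyl group on one of the ring carbons. Its partner is the alkene `[CH2:1]=[C:5](C)C(C)C`, a molecule of six carbons. On the right stands a single molecule, the bridged lactone `CC(C)[C@@:5]1(C)[CH2:1][C@@H:7]2[CH:3]=[CH:6][C@H:9]1OC2=O`. C9 is the pyrone carbon bonded to the ring oxygen, and it carries one hydrogen. C7 is the pyrone carbon bonded to the carbonyl carbon, and it also carries one hydrogen. In the alkene, C5 bears a methyl group and an isopropyl group, while C1 is a methylene end. C1-C5 drops to a single bond, and C7-C3 and C6-C9 each drop to a single bond as well. C3-C6 rises to a double bond. In the product, the ring oxygen and the carbonyl carbon form a bridge between C9 and C7, and C1 links C5 to C7. The product is drawn with a defined configuration at C5, C7 and C9.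

The geometries come from B3LYP-D3(BJ)/def2-SVP and stay the same at both levels; each reaction energy is taken between the separate, relaxed molecules of the two sides; the comparison is of electronic energies in the gas phase. At B3LYP-D3(BJ)/def2-SVP this step's reaction energy is -23.2 kcal/mol; at ωB97M-V/def2-TZVP it is -28.7 kcal/mol; that is a shift of -5.5 kcal/mol. Over 317 counted steps of this class, the shift has its median at -5.2 kcal/mol; -6.4 kcal/mol to -4.2 kcal/mol holds eight of ten; this step, one of those counted, lies inside that span. On a further step of the class, the estimate of the reaction energy at ωB97M-V/def2-TZVP is the value at B3LYP-D3(BJ)/def2-SVP less 5.2 kcal/mol, allowing 1.2 kcal/mol, as far as that span reaches from the median; the margin is on the shift between the two levels alone, not on how accurate either level is. This step by the rule: -23.2 kcal/mol less 5.2 kcal/mol comes to -28.4 kcal/mol; at ωB97M-V/def2-TZVP the calculation gives -28.7 kcal/mol, 0.3 kcal/mol away, inside the margin.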